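Two bonds have to be made in `CC(C)/[CH:5]=[S+:8]/[O-:7].Fc1ccccc1[CH:9]=[CH2:1]>>CC(C)[C@@H:5]1[S:8][O:7][C@H:9](c2ccccc2F)[CH2:1]1`: C5-C1 and O7-C9. As drawn, from left to right, this step is a 1,3-dipolar cycloaddition of a sulfine (a thiocarbonyl oxide) to an alkene. None of the drawn bonds breaks outright, while C5-S8 and C1-C9 each drop to a single bond. C5 carries the isopropyl group and is doubly bonded to S8, which holds the formal positive charge; O7 on S8 holds the formal negative charge. In the alkene, C9 carries the fluorophenyl group and C1 is the methylene end. In the product, C5 is bonded to S8 and C1, and O7 is bonded to S8 and C9. At the saddle point the reacting atoms form a ring of five atoms, and the shape is endo. This saddle point and the minima on both sides were optimised at B3LYP-D3(BJ)/def2-SVP in gas phase, and every other level here is a single point on those structures. How high is the barrier at the geometry's own level, and how far from that number does each other level lie?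

Energies are given in electronic energy at B3LYP-D3(BJ)/def2-SVP in the gas phase, unless something else is named, and a barrier is counted from the separated molecules. The calculation gives a barrier in electronic energy above the separated molecules at B3LYP-D3(BJ)/def2-SVP in the gas phase that comes to 3.8 kcal/mol. Across the step stands a reaction energy in electronic energy between the separate, relaxed molecules of the two sides at B3LYP-D3(BJ)/def2-SVP in the gas phase that comes to -44.4 kcal/mol.

The first change is of basis set alone, to B3LYP-D3(BJ)/6-31G(d). This single point yields a barrier in electronic energy above the separated molecules at B3LYP-D3(BJ)/6-31G(d)//B3LYP-D3(BJ)/def2-SVP in the gas phase that comes to 4.7 kcal/mol. For the two sides of the step it yields a reaction energy in electronic energy between the separate, relaxed molecules of the two sides at B3LYP-D3(BJ)/6-31G(d)//B3LYP-D3(BJ)/def2-SVP in the gas phase that comes to -42.9 kcal/mol. In electronic energy in the gas phase, the change from B3LYP-D3(BJ)/def2-SVP to B3LYP-D3(BJ)/6-31G(d)//B3LYP-D3(BJ)/def2-SVP moves the barrier, counted from the separated molecules, by 0.9 kcal/mol, which counts as about the same.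

The next single point keeps that basis set and is B3LYP/6-31G(d). Its energies include a barrier in electronic energy above the separated molecules at B3LYP/6-31G(d)//B3LYP-D3(BJ)/def2-SVP in the gas phase that comes to 16.0 kcal/mol. Beside that barrier comes a reaction energy in electronic energy between the separate, relaxed molecules of the two sides at B3LYP/6-31G(d)//B3LYP-D3(BJ)/def2-SVP in the gas phase that comes to -33.3 kcal/mol. In electronic energy in the gas phase, the change from B3LYP-D3(BJ)/def2-SVP to B3LYP/6-31G(d)//B3LYP-D3(BJ)/def2-SVP raises the barrier, counted from the separated molecules, by 12.2 kcal/mol.

Two further levels remain: ωB97X-D/def2-SVP, on the basis set of the geometry, and ωB97M-V/def2-TZVP, on a third basis set. The former returns a barrier in electronic energy above the separated molecules at ωB97X-D/def2-SVP//B3LYP-D3(BJ)/def2-SVP in the gas phase that comes to 9.7 kcal/mol. Its figure for the whole step is a reaction energy in electronic energy between the separate, relaxed molecules of the two sides at ωB97X-D/def2-SVP//B3LYP-D3(BJ)/def2-SVP in the gas phase that comes to -50.7 kcal/mol. In electronic energy in the gas phase, the change from B3LYP-D3(BJ)/def2-SVP to ωB97X-D/def2-SVP//B3LYP-D3(BJ)/def2-SVP raises the barrier, counted from the separated molecules, by 5.9 kcal/mol. The latter returns a barrier in electronic energy above the separated molecules at ωB97M-V/def2-TZVP//B3LYP-D3(BJ)/def2-SVP in the gas phase that comes to 15.4 kcal/mol. Its figure for the whole step is a reaction energy in electronic energy between the separate, relaxed molecules of the two sides at ωB97M-V/def2-TZVP//B3LYP-D3(BJ)/def2-SVP in the gas phase that comes to -36.7 kcal/mol. In electronic energy in the gas phase, the change from B3LYP-D3(BJ)/def2-SVP to ωB97M-V/def2-TZVP//B3LYP-D3(BJ)/def2-SVP raises the barrier, counted from the separated molecules, by 11.6 kcal/mol.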